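Two bonds claim our attention on the board in `CCC[C:4](=[O:2])[CH2:6][B:9](C)C>>CCC[C:4]([O:2][B:9](C)C)=[CH2:6]`: B9-O2 forms and B9-C6 breaks. Let us read the two ends slowly. On the left, C6 is a methylene carbon bonded to the carbonyl carbon C4 and to B9, and B9 carries two methyl groups. On the right, B9 is bonded to O2, and C6 is a terminal methylene carbon. Across the drawing, C6-C4 rises to a double bond and C4-O2 drops to a single bond. The propyl chain on C4 stays as it is.

The step drawn here, read from left to right, is a 1,3-shift of boron from carbon to oxygen in an alpha-boryl ketone.

Now, how high is the saddle point that carries boron from C6 to O2? One saddle point can carry several numbers, all of them correct. From which starting point do we count? What happens when we keep the structures and change the level of theory? And what happens when we surround the molecule with a continuum?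

We begin by fixing our convention: barriers are counted from the reactant at its lowest located minimum; unless something else is named they are given in electronic energy, in the gas phase, at ωB97M-V/def2-TZVP//B3LYP-D3(BJ)/def2-SVP. For this saddle point the calculation gives a barrier in electronic energy above the reactant at its lowest located minimum at ωB97M-V/def2-TZVP//B3LYP-D3(BJ)/def2-SVP in the gas phase that comes to 8.6 kcal/mol.

Next, the starting point. The minimum at the reactant end of the path is a starting point of its own. Counted from there, we write down a barrier in electronic energy above the minimum at the reactant end of the path at ωB97M-V/def2-TZVP//B3LYP-D3(BJ)/def2-SVP in the gas phase that comes to 7.2 kcal/mol.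

Now we leave the structures where they are and change the level of theory. On the geometries optimised at B3LYP-D3(BJ)/def2-SVP, the saddle point's and those of the minima on both sides, the barrier in electronic energy above the reactant at its lowest located minimum in the gas phase comes to 10.4 kcal/mol at B3LYP-D3(BJ)/def2-SVP, 11.1 kcal/mol at B3LYP/6-31G(d), 8.4 kcal/mol at M06-2X/def2-TZVP, 8.6 kcal/mol at PBE0-D3(BJ)/def2-TZVP and 8.6 kcal/mol at ωB97M-V/def2-TZVP.

We can also take each level in turn against the one used for the geometries. Going from B3LYP-D3(BJ)/def2-SVP to B3LYP/6-31G(d)//B3LYP-D3(BJ)/def2-SVP, in electronic energy in the gas phase, moves the barrier, counted from the reactant at its lowest located minimum, by 0.7 kcal/mol, which counts as about the same. Next on the board, going from B3LYP-D3(BJ)/def2-SVP to M06-2X/def2-TZVP//B3LYP-D3(BJ)/def2-SVP, in electronic energy in the gas phase, lowers the barrier, counted from the reactant at its lowest located minimum, by 2.0 kcal/mol. Then, going from B3LYP-D3(BJ)/def2-SVP to PBE0-D3(BJ)/def2-TZVP//B3LYP-D3(BJ)/def2-SVP, in electronic energy in the gas phase, lowers the barrier, counted from the reactant at its lowest located minimum, by 1.8 kcal/mol.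

One last question about the barrier remains. For the first solvent, going from the gas phase to a conductor-like polarizable continuum model of acetonitrile at B3LYP-D3(BJ)/def2-SVP, in electronic energy, moves the barrier, counted from the reactant at its lowest located minimum, by 0.8 kcal/mol, which counts as about the same, and going from the gas phase to the SMD (solvation model based on density) continuum model of acetonitrile at B3LYP-D3(BJ)/def2-SVP, in electronic energy, moves the barrier, counted from the reactant at its lowest located minimum, by 0.3 kcal/mol, which counts as about the same. For the second solvent, going from the gas phase to a conductor-like polarizable continuum model of toluene at B3LYP-D3(BJ)/def2-SVP, in electronic energy, moves the barrier, counted from the reactant at its lowest located minimum, by 0.4 kcal/mol, which counts as about the same, and going from the gas phase to the SMD (solvation model based on density) continuum model of toluene at B3LYP-D3(BJ)/def2-SVP, in electronic energy, moves the barrier, counted from the reactant at its lowest located minimum, by 0.2 kcal/mol, which counts as about the same.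

Where does the step lead, once boron is bonded to O2? The step has a reaction energy of -17.5 kcal/mol in electronic energy between the minima at the two ends of the path at ωB97M-V/def2-TZVP//B3LYP-D3(BJ)/def2-SVP in the gas phase. The path shows a reaction energy of -18.4 kcal/mol in electronic energy between the minima at the two ends of the path at B3LYP-D3(BJ)/def2-SVP in the gas phase.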